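Start with the partner that changes, drawn here for the 4-bromophenyl member: `Brc1ccc([C:5]#[N+:2][CH2-:6])cc1`. C5 stands at one end of a triple bond to N2 and carries the 4-bromophenyl group. N2 bears the formal positive charge, and its other neighbour, C6, is a methylene end with the formal negative charge. The second partner is the same in all eight members: `CC[C:4](C(F)(F)F)=[O:9]`. Its C4 carries an ethyl group and a trifluoromethyl group and is joined by a double bond to O9.

What becomes of these atoms? The step is drawn in `Brc1ccc([C:5]#[N+:2][CH2-:6])cc1.CC[C:4](C(F)(F)F)=[O:9]>>CC[C@@:4]1(C(F)(F)F)[C:5](c2ccc(Br)cc2)=[N:2][CH2:6][O:9]1`. Two bonds form, C5-C4 and C6-O9, one at each end of the chain of C5, N2 and C6. C4-O9 drops to a single bond, and C5-N2 drops to a double bond. The product `CC[C@]1(C(F)(F)F)OCN=C1c1ccc(Br)cc1` holds a five-membered ring with one oxygen and one nitrogen in it, and one ring carbon bears both the ethyl group and the trifluoromethyl group.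

What differs from member to member? Only the group on C5, and that group sits directly on one of the three carbons that take up a new bond. The groups on C4 stay the same throughout, and C6 remains a methylene carbon in every member.

Six members have a benzene ring joined to C5 through one ring carbon. In the 4-bromophenyl and 4-cyanophenyl members, the single substituent stands opposite that ring carbon. The 3-cyanophenyl member `[CH2-:6][N+:2]#[C:5]c1cccc(C#N)c1` has its cyano group two ring bonds away from it, and the 3,5-difluorophenyl member `[CH2-:6][N+:2]#[C:5]c1cc(F)cc(F)c1` has a fluorine at both places of that kind. In the 2-fluorophenyl member `[CH2-:6][N+:2]#[C:5]c1ccccc1F`, the fluorine stands on the ring carbon directly next to the one joined to C5. The pentafluorophenyl member `[CH2-:6][N+:2]#[C:5]c1c(F)c(F)c(F)c(F)c1F` has fluorine on all five free ring carbons. The other two members carry an open group on C5. In the methoxymethyl member `[CH2-:6][N+:2]#[C:5]COC`, a methylene carbon joined to C5 bears an ether oxygen, and in the difluoromethyl member `[CH2-:6][N+:2]#[C:5]C(F)F`, the carbon joined to C5 bears two fluorines. As drawn, the series thus holds six rings, sorted by the place of their substituents, and two open groups.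

Two questions stay open. How high is the barrier in each member, and which other quantity goes along with it from member to member?

Energies come in here, and the level is ωB97M-V/def2-TZVP//B3LYP-D3(BJ)/def2-SVP in the gas phase, the energies are given in electronic energy and a barrier is counted from the complex of the two partners, unless something else is named. The two rings substituted opposite their link to C5 make a natural pair, and for them the barrier in electronic energy above the complex of the two partners at ωB97M-V/def2-TZVP//B3LYP-D3(BJ)/def2-SVP in the gas phase for the 4-bromophenyl member, 2.0 kcal/mol, and that for the 4-cyanophenyl member, 2.1 kcal/mol, are about the same. Next, a ring stands beside an open group with an ether oxygen: the barrier in electronic energy above the complex of the two partners at ωB97M-V/def2-TZVP//B3LYP-D3(BJ)/def2-SVP in the gas phase for the 3-cyanophenyl member, 2.4 kcal/mol, and that for the methoxymethyl member, 2.0 kcal/mol, are about the same. The third pair sets the ring with five fluorines beside the open group with two, and here the barrier in electronic energy above the complex of the two partners at ωB97M-V/def2-TZVP//B3LYP-D3(BJ)/def2-SVP in the gas phase for the pentafluorophenyl member, 3.4 kcal/mol, and that for the difluoromethyl member, 3.2 kcal/mol, are about the same. In the remaining pair, the barrier in electronic energy above the complex of the two partners at ωB97M-V/def2-TZVP//B3LYP-D3(BJ)/def2-SVP in the gas phase for the 3,5-difluorophenyl member, 2.2 kcal/mol, and that for the 2-fluorophenyl member, 1.6 kcal/mol, are about the same. Across the eight members, the barriers span a range of 1.8 kcal/mol between the lowest and the highest value of the barrier in electronic energy above the complex of the two partners at ωB97M-V/def2-TZVP//B3LYP-D3(BJ)/def2-SVP in the gas phase in the series.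

Which length comes next? The transition state holds two distances between atoms that end up bonded, and the carbon end is the place to begin. For the two open groups, the optimised structures have C5-C4 measuring 2.13 Å at the transition state of the methoxymethyl member and C5-C4 measuring 2.13 Å at the transition state of the difluoromethyl member. Two of the rings show C5-C4 measuring 2.18 Å at the transition state of the 4-cyanophenyl member and C5-C4 measuring 2.16 Å at the transition state of the 2-fluorophenyl member.

At the other end of the chain stands C6-O9. The optimised structures spread the members out in rising order of the length of C6-O9 at the transition state: the pentafluorophenyl member, 2.30 Å; the 2-fluorophenyl member, 2.35 Å, and the 3,5-difluorophenyl member, 2.36 Å, and the 3-cyanophenyl member, 2.36 Å, and the 4-bromophenyl member, 2.37 Å, and the 4-cyanophenyl member, 2.37 Å, about the same; the difluoromethyl member, 2.42 Å; the methoxymethyl member, 2.47 Å.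

Does the length of C6-O9 at the transition state go along with the barrier?

Among the eight members, in six of the nine pairs that differ in both, the lower barrier in electronic energy above the complex of the two partners at ωB97M-V/def2-TZVP//B3LYP-D3(BJ)/def2-SVP in the gas phase goes with the longer C6-O9 distance at the transition state, in the other three with the shorter: the two do not go one way together.

Now the reaction energies of the ring closure. The two rings with a substituent opposite their link to C5 have a reaction energy of -56.9 kcal/mol in electronic energy between the minima at the two ends of the path at ωB97M-V/def2-TZVP//B3LYP-D3(BJ)/def2-SVP in the gas phase for the 4-bromophenyl member and a reaction energy of -56.5 kcal/mol in electronic energy between the minima at the two ends of the path at ωB97M-V/def2-TZVP//B3LYP-D3(BJ)/def2-SVP in the gas phase for the 4-cyanophenyl member. The calculation assigns a reaction energy of -57.2 kcal/mol in electronic energy between the minima at the two ends of the path at ωB97M-V/def2-TZVP//B3LYP-D3(BJ)/def2-SVP in the gas phase for the 3-cyanophenyl member, and beside it stands a reaction energy of -56.3 kcal/mol in electronic energy between the minima at the two ends of the path at ωB97M-V/def2-TZVP//B3LYP-D3(BJ)/def2-SVP in the gas phase for the methoxymethyl member. The ring with five fluorines comes with a reaction energy of -54.3 kcal/mol in electronic energy between the minima at the two ends of the path at ωB97M-V/def2-TZVP//B3LYP-D3(BJ)/def2-SVP in the gas phase for the pentafluorophenyl member, the open group with two fluorines with a reaction energy of -56.6 kcal/mol in electronic energy between the minima at the two ends of the path at ωB97M-V/def2-TZVP//B3LYP-D3(BJ)/def2-SVP in the gas phase for the difluoromethyl member. Closing the pairs are a reaction energy of -57.1 kcal/mol in electronic energy between the minima at the two ends of the path at ωB97M-V/def2-TZVP//B3LYP-D3(BJ)/def2-SVP in the gas phase for the 3,5-difluorophenyl member and a reaction energy of -55.5 kcal/mol in electronic energy between the minima at the two ends of the path at ωB97M-V/def2-TZVP//B3LYP-D3(BJ)/def2-SVP in the gas phase for the 2-fluorophenyl member.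

Does the reaction energy go along with the barrier? Across the series the barrier in electronic energy above the complex of the two partners at ωB97M-V/def2-TZVP//B3LYP-D3(BJ)/def2-SVP in the gas phase shows no usable straight-line relation with the reaction energy in electronic energy between the minima at the two ends of the path at ωB97M-V/def2-TZVP//B3LYP-D3(BJ)/def2-SVP in the gas phase.

One quantity remains, and it needs a word on its scale: the bond orders are of Wiberg's kind, in the IAO basis, at B3LYP-D3(BJ)/def2-SVP. Where on the path does the saddle point stand? The transition state is early in all eight members.

Which of the two new bonds has come further? At the transition state of the 4-bromophenyl member, C5-C4 is further along than C6-O9. There, C5-C4 has covered 30% of the way to its product bond order at the transition state of the 4-bromophenyl member, and C6-O9 has covered 14% of the way to its product bond order.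

The open groups come next. At the transition state of the methoxymethyl member, C6-O9 is less advanced than C5-C4. In numbers, C5-C4 has covered 33% of the way to its product bond order at the transition state of the methoxymethyl member, and C6-O9 has covered 14% of the way to its product bond order. At the transition state of the difluoromethyl member, C5-C4 is further along than C6-O9. The calculation puts it this way for that group: C5-C4 has covered 33% of the way to its product bond order at the transition state of the difluoromethyl member, and C6-O9 has covered 16% of the way to its product bond order.

Two rings remain to be looked at. Turning to the ring with a cyano group two ring bonds from its link to C5, C5-C4 has covered 30% of the way to its product bond order at the transition state of the 3-cyanophenyl member, and C6-O9 has covered 15% of the way to its product bond order. For the ring with five fluorines, C5-C4 has covered 33% of the way to its product bond order at the transition state of the pentafluorophenyl member, and C6-O9 has covered 18% of the way to its product bond order.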